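Let us put the step on the board, `CC[CH:3]=[N+:8]=[N-:4].CC[C:5]#[CH:1]>>CC[C@@H:3]1[N:8]=[N:4][CH:1]=[C:5]1CC`, and start with the two bonds that have to be made: C3-C5 and N4-C1. No bond breaks outright in this drawing, but others change on the way across. C3-N8 drops to a single bond, and C5-C1 is triple on the left and double on the right. The formal charges on N8 and N4 are gone on the right, where C3, N8, N4, C1 and C5 make up a ring of five atoms, with an ethyl group on C3 and another on C5.

The step drawn here, read from left to right, is a 1,3-dipolar cycloaddition of a diazo compound to an alkyne.

We locate the saddle point, where the reacting atoms form a ring of five atoms, at B3LYP-D3(BJ)/def2-SVP. The minima on both sides are optimised at that same level, and every other level we use today is a single point on those geometries. How high is the barrier, then, and how far does the number differ from one level to the next? The level is B3LYP-D3(BJ)/def2-SVP in the gas phase, the energies are given in electronic energy and a barrier is counted from the separated molecules, unless something else is named.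

We begin by swapping the basis set alone. With B3LYP-D3(BJ)/def2-SVP as the reference, B3LYP-D3(BJ)/6-31G(d)//B3LYP-D3(BJ)/def2-SVP gives a barrier, counted from the separated molecules, that is 1.5 kcal/mol lower, in electronic energy in the gas phase. Now we try a second basis set. With B3LYP-D3(BJ)/def2-SVP as the reference, B3LYP-D3(BJ)/def2-TZVP//B3LYP-D3(BJ)/def2-SVP gives a barrier, counted from the separated molecules, that is 2.3 kcal/mol higher, in electronic energy in the gas phase.

Two levels remain, and in each of them the functional changes as well as the basis set. For the first pair on our list, with B3LYP-D3(BJ)/def2-SVP as the reference, M06-2X/def2-TZVP//B3LYP-D3(BJ)/def2-SVP gives a barrier, counted from the separated molecules, that is 4.9 kcal/mol higher, in electronic energy in the gas phase. For the last one, with B3LYP-D3(BJ)/def2-SVP as the reference, PBE0-D3(BJ)/def2-TZVP//B3LYP-D3(BJ)/def2-SVP gives a barrier, counted from the separated molecules, that is 1.2 kcal/mol higher, in electronic energy in the gas phase.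

What do the barriers themselves come to? Writing them up in the same order, on the geometries optimised at B3LYP-D3(BJ)/def2-SVP, the saddle point's and those of the minima on both sides, the barrier in electronic energy above the separated molecules in the gas phase comes to 12.4 kcal/mol at B3LYP-D3(BJ)/def2-SVP, 10.9 kcal/mol at B3LYP-D3(BJ)/6-31G(d), 14.7 kcal/mol at B3LYP-D3(BJ)/def2-TZVP, 17.3 kcal/mol at M06-2X/def2-TZVP and 13.6 kcal/mol at PBE0-D3(BJ)/def2-TZVP.

Now the reaction energies, in that order again. For the two sides of the step, the geometry's own level gives a -56.3 kcal/mol reaction energy at B3LYP-D3(BJ)/def2-SVP in the gas phase, in electronic energy, between the separate, relaxed molecules of the two sides. The two swaps of basis set give a -60.2 kcal/mol reaction energy at B3LYP-D3(BJ)/6-31G(d)//B3LYP-D3(BJ)/def2-SVP in the gas phase, in electronic energy, between the separate, relaxed molecules of the two sides and a -50.9 kcal/mol reaction energy at B3LYP-D3(BJ)/def2-TZVP//B3LYP-D3(BJ)/def2-SVP in the gas phase, in electronic energy, between the separate, relaxed molecules of the two sides. The remaining two levels give a -53.8 kcal/mol reaction energy at M06-2X/def2-TZVP//B3LYP-D3(BJ)/def2-SVP in the gas phase, in electronic energy, between the separate, relaxed molecules of the two sides and a -61.2 kcal/mol reaction energy at PBE0-D3(BJ)/def2-TZVP//B3LYP-D3(BJ)/def2-SVP in the gas phase, in electronic energy, between the separate, relaxed molecules of the two sides.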